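The two starting molecules carry their substituents at very different places. In `[CH:2]#[N+:7][CH2-:8]` the three-atom chain runs C2, N7, C8: C2 bears one hydrogen, N7 carries the formal positive charge, and C8, a methylene end, carries the formal negative charge. In `CO[C:1](C)=[CH2:3]` a double bond joins C1 to C3. A methoxy group and a methyl group both sit on C1, so C1 has no hydrogen, whereas C3 is a bare methylene end with two hydrogens. Each end of the chain can therefore meet either end of the double bond, and the fork has two branches. Path 1, `[CH:2]#[N+:7][CH2-:8].CO[C:1](C)=[CH2:3]>>CO[C@@:1]1(C)[CH2:8][N:7]=[CH:2][CH2:3]1`, forms C2-C3 and C8-C1. Path 2, `[CH:2]#[N+:7][CH2-:8].CO[C:1](C)=[CH2:3]>>CO[C@@:1]1(C)[CH:2]=[N:7][CH2:8][CH2:3]1`, forms C2-C1 and C8-C3. On each branch two bonds form, C2-N7 drops from a triple to a double bond and C3-C1 drops to a single bond. The products, `CO[C@:1]1(C)[CH2:3][CH:2]=[N:7][CH2:8]1` and `CO[C@@:1]1(C)[CH:2]=[N:7][CH2:8][CH2:3]1`, each hold a five-membered ring with one nitrogen. They differ in the neighbour of the carbon bearing the methoxy group: on path 1 that neighbour is the methylene C8, attached to N7, and on path 2 it is C2.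

The forecaster reasoned that C2 would act as the electrophilic end of the dipole and C8 as the nucleophilic end, which is probably mistaken, since in a simple nitrile ylide the nucleophilic end is usually the nitrile carbon, here C2. It reasoned that the methoxy group should push electron density onto C3 and that C1 should best support positive charge. The forecaster argued that path 1 would match these polarities by joining the supposedly electrophilic C2 to the nucleophilic C3 and the anionic C8 to the oxygen-bearing C1. It thought that both partial charges should find stabilization on that path. The forecaster reasoned that path 2 would set the supposedly electrophilic C2 against the electron-poor C1 and the anionic C8 against the electron-rich C3. It judged that both of those contacts would run against the natural polarization of the alkene. The forecaster judged that electronic matching should decide the matter for a dipole this polarized. The forecaster expected that path 1 would have the lower barrier and that a definite gap would separate the two paths.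

What follows is electronic energy at ωB97M-V/def2-TZVP on geometries from B3LYP-D3(BJ)/def2-SVP in the gas phase wherever nothing else is named, with each barrier counted from the separated molecules. On the order of the two barriers, the blind forecast that path 1 would have the lower barrier does not hold: the barrier in electronic energy above the separated molecules at ωB97M-V/def2-TZVP//B3LYP-D3(BJ)/def2-SVP in the gas phase on path 2, 13.6 kcal/mol, is lower than that on path 1, 15.5 kcal/mol. The blind forecast of 3.0 kcal/mol for the gap by which path 1 would lie below the other, both barriers taken in electronic energy above the separated molecules at ωB97M-V/def2-TZVP//B3LYP-D3(BJ)/def2-SVP in the gas phase, came out 4.9 kcal/mol too large. Side by side, the barrier in electronic energy above the separated molecules at ωB97M-V/def2-TZVP//B3LYP-D3(BJ)/def2-SVP in the gas phase of path 1 lies 1.9 kcal/mol above that of path 2, and path 2 is favoured over path 1, of the paths computed. Turning from the saddle points to the ring products, the reaction energy in electronic energy between the separate, relaxed molecules of the two sides at ωB97M-V/def2-TZVP//B3LYP-D3(BJ)/def2-SVP in the gas phase on path 2, -69.5 kcal/mol, and that on path 1, -70.4 kcal/mol, are about the same.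

The two transition states can now be followed bond by bond. For this purpose, bond orders are Wiberg bond orders in the IAO basis, at B3LYP-D3(BJ)/def2-SVP. C2-C3 has made 28% of its change in bond order at the transition state of path 1, and C8-C1 has made 28% of its change in bond order. C2-C3 and C8-C1 are about equally far along at the transition state of path 1, and the optimised structure has a synchronicity of 1.00 at the transition state of path 1. On the other branch, C2-C1 has made 24% of its change in bond order at the transition state of path 2, and C8-C3 has made 29% of its change in bond order. C8-C3 and C2-C1 are about equally far along at the transition state of path 2, and this structure has a synchronicity of 0.91 at the transition state of path 2. Taking each pair of forming bonds as a unit, the mean share of their change in bond order that the two forming bonds have made at the transition state of path 2, 27%, and that at the transition state of path 1, 28%, are about the same. As for the balance within each pair, the synchronicity at the transition state of path 1, 1.00, is larger than that at the transition state of path 2, 0.91. The transition state is early in both paths. Finally, the barrier in electronic energy above the separated molecules at B3LYP-D3(BJ)/def2-SVP in the gas phase on path 2, 10.7 kcal/mol, is lower than that on path 1, 12.3 kcal/mol.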